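`Fc1ccc([C:2]#[N+:9][O-:3])cc1.CS[C:7]#[C:4]C`

The ring of atoms in which the bonds change has five members, C2, N9, O3, C4 and C7, and the reaction that closes it is drawn as `Fc1ccc([C:2]#[N+:9][O-:3])cc1.CS[C:7]#[C:4]C>>CS[c:7]1[c:2](-c2ccc(F)cc2)[n:9][o:3][c:4]1C`. As drawn, from left to right, this step is a 1,3-dipolar cycloaddition of a nitrile oxide to an alkyne.

The left-hand molecule on the reactant side is the nitrile oxide, a chain of three atoms, C2, N9 and O3, with a triple bond between C2 and N9, a formal positive charge on N9 and a formal negative charge on O3. A benzene ring stands on C2, and it carries fluorine at the position opposite C2. The second reactant is an alkyne in which C7 and C4 share a triple bond. The sulfur of a methylthio group stands directly on C7, and a methyl group stands on C4. The product side holds a single molecule, an isoxazole, a five-membered ring in which nitrogen and oxygen are neighbours. Two new bonds are drawn in it: C2-C7 joins the carbon of the nitrile oxide to the alkyne carbon bearing the methylthio group, and O3-C4 joins the oxygen to the alkyne carbon bearing the methyl group. In a Kekulé drawing of this ring, C2-N9 is a double bond where the nitrile oxide has a triple bond, and C7-C4 is a double bond where the alkyne has a triple bond. O3, a terminal atom in the reactant, is a ring member bonded to C4 in the product, and the product carries no formal charges.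

Geometries, harmonic frequencies and energies are all computed at B3LYP-D3(BJ)/def2-SVP in the gas phase; the class is one in which two molecules become one; a reaction energy here is the product side's energy less the reactant side's, taken between the separate, relaxed molecules of the two sides. This step's reaction energy: -81.6 kcal/mol in electronic energy, -77.3 kcal/mol with zero-point energy; the correction is +4.3 kcal/mol. Zero-point energy is what vibrations hold even at absolute zero; one molecule made from two has more vibrations than the two had together. Taking every class together, over 22,029 computed steps in which two molecules become one, none larger than 28 non-hydrogen atoms, the correction has a median of +4.5 kcal/mol, and four in five lie between +3.4 kcal/mol and +5.6 kcal/mol; so a step of no known class is estimated by its electronic reaction energy plus 4.5 kcal/mol, with 1.1 kcal/mol as the margin. That margin comes from the classes counted, most of them cycloadditions, and holds less often outside them. Among 231 counted steps of this class the median correction is +4.7 kcal/mol; +3.9 kcal/mol to +5.1 kcal/mol holds four in five; this step's own correction lies inside that range. To estimate the reaction energy with zero-point energy of a further step of this class, add 4.7 kcal/mol to its electronic reaction energy and allow 0.8 kcal/mol (how far that range reaches from its median); the two margins come from how far the corrections scatter; the error of the level itself is in neither. On this step the coarser rule gives -77.1 kcal/mol against -77.3 kcal/mol computed: 0.2 kcal/mol apart, inside the coarser rule's margin of 1.1 kcal/mol. With the class's median instead, -81.6 kcal/mol plus 4.7 kcal/mol makes -76.9 kcal/mol, 0.4 kcal/mol away from the computed -77.3 kcal/mol, inside the class's margin of 0.8 kcal/mol; on this step the rule by the count of molecules is the closer of the two.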